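What sits on the atoms that react? Take one member as drawn: `N#Cc1ccc([N:7]=[N+:5]=[N-:4])cc1.C/[CH:8]=[CH:1]\CC#N>>C[C@@H:8]1[N:4]=[N:5][N:7](c2ccc(C#N)cc2)[C@@H:1]1CC#N`. N7 carries the 4-cyanophenyl group and begins a chain of three nitrogens, N7, N5 and N4. The partner is the alkene `C/[CH:8]=[CH:1]\CC#N`, the same in all six members; C8 bears a methyl group and C1 a cyanomethyl group. Two bonds form, N7-C1 and N4-C8, and the reacting atoms make a ring of five atoms at the transition state. C1-C8 drops to a single bond, and so does N7-N5.

What differs from member to member? Only the group on N7. In five members a ring carbon is bonded to N7: `[N-:4]=[N+:5]=[N:7]c1ccc(C(F)(F)F)cc1`, `[N-:4]=[N+:5]=[N:7]c1ccc(Cl)cc1`, `Cc1ccc([N:7]=[N+:5]=[N-:4])cc1` and `[N-:4]=[N+:5]=[N:7]c1cccc(F)c1` stand beside the 4-cyanophenyl member. Four of these five carry their substituent on the ring carbon opposite N7. In the 3-fluorophenyl member one ring carbon lies between the fluorine-bearing carbon and the carbon bonded to N7. The sixth, `[N-:4]=[N+:5]=[N:7]S(=O)(=O)c1ccccc1`, is the phenylsulfonyl member: here sulfur, with its two oxygens, is bonded to N7, and the phenyl ring stands on sulfur.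

What could one foresee from the drawings alone? The forecaster judged that the decisive interaction would be between the alkene's filled orbital and the azide's empty one. It reasoned that a stronger electron-withdrawing group on N7 should pull that empty orbital down and reduce the barrier. The forecaster expected that the phenylsulfonyl member would have the lowest barrier, with the 4-cyanophenyl member next and then the 4-(trifluoromethyl)phenyl member. The 4-chlorophenyl member should come after these, and the 3-fluorophenyl member should follow it. The forecaster expected that the 4-methylphenyl member would have the highest barrier, since a weak donor should raise the empty orbital.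

Testing that needs heights, and heights need a convention: unless the sentence names something else, read every energy as electronic energy at ωB97M-V/def2-TZVP on geometries from B3LYP-D3(BJ)/def2-SVP in the gas phase and every barrier as measured from the separated molecules. The blind forecast that the barriers would rise in the order the phenylsulfonyl member, the 4-cyanophenyl member, the 4-(trifluoromethyl)phenyl member, the 4-chlorophenyl member, the 3-fluorophenyl member and the 4-methylphenyl member stays open: the calculation does not settle it: in rising order of the barrier in electronic energy above the separated molecules at ωB97M-V/def2-TZVP//B3LYP-D3(BJ)/def2-SVP in the gas phase: the phenylsulfonyl member, 18.2 kcal/mol, and the 4-cyanophenyl member, 18.9 kcal/mol, and the 4-(trifluoromethyl)phenyl member, 19.0 kcal/mol, and the 3-fluorophenyl member, 19.1 kcal/mol, and the 4-chlorophenyl member, 19.1 kcal/mol, and the 4-methylphenyl member, 19.1 kcal/mol, about the same.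

How wide is the field? The six members span a range of 0.9 kcal/mol between the lowest and the highest value of the barrier in electronic energy above the separated molecules at ωB97M-V/def2-TZVP//B3LYP-D3(BJ)/def2-SVP in the gas phase in the series. Beside it stands a range of 2.5 kcal/mol between the lowest and the highest value of the barrier in electronic energy above the separated molecules at B3LYP-D3(BJ)/def2-SVP in the gas phase in the series.

Does the energy of the whole reaction vary from member to member? In rising order of the reaction energy in electronic energy between the separate, relaxed molecules of the two sides at ωB97M-V/def2-TZVP//B3LYP-D3(BJ)/def2-SVP in the gas phase: the 3-fluorophenyl member, -32.2 kcal/mol, and the 4-(trifluoromethyl)phenyl member, -32.2 kcal/mol, and the 4-cyanophenyl member, -32.2 kcal/mol, and the 4-chlorophenyl member, -31.9 kcal/mol, and the 4-methylphenyl member, -31.9 kcal/mol, and the phenylsulfonyl member, -31.9 kcal/mol, about the same.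

How far have the forming bonds come at the saddle point? Bond orders can answer that, and the bond orders are of Wiberg's kind, in the IAO basis, at B3LYP-D3(BJ)/def2-SVP. The transition state is early in all six members. The two forming bonds have made 36% of their change in bond order on average at the transition state of the 4-cyanophenyl member, and the two forming bonds have made 34% of their change in bond order on average at the transition state of the phenylsulfonyl member.

What do the distances say, one bond at a time? In rising order of the length of N4-C8 at the transition state: the 4-(trifluoromethyl)phenyl member, 2.07 Å, and the 4-cyanophenyl member, 2.07 Å, and the 3-fluorophenyl member, 2.08 Å, and the 4-chlorophenyl member, 2.08 Å, and the 4-methylphenyl member, 2.08 Å, about the same; the phenylsulfonyl member, 2.12 Å. Within a single member, what stands between the two forming bonds? N7-C1 at the transition state of the 4-cyanophenyl member, 2.19 Å, is longer than N4-C8, 2.07 Å, and N7-C1 at the transition state of the phenylsulfonyl member, 2.16 Å, is longer than N4-C8, 2.12 Å.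

One question remains: how evenly do the two bonds change? The calculation has a synchronicity of 0.88 at the transition state of the 4-cyanophenyl member, a synchronicity of 0.89 at the transition state of the phenylsulfonyl member and a synchronicity of 0.90 at the transition state of the 4-methylphenyl member.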